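`COC(=O)[C:4]#[N+:6][N-:5]C.CCOC(=O)[C:1]#[CH:9]`

The ring in which the bonds change here is made of five atoms, C4, N6 and N5 of one partner and C1 and C9 of the other, and the reaction as drawn is `COC(=O)[C:4]#[N+:6][N-:5]C.CCOC(=O)[C:1]#[CH:9]>>CCOC(=O)[c:1]1[c:4](C(=O)OC)[n:6][n:5](C)[cH:9]1`. The step drawn here, read from left to right, is a 1,3-dipolar cycloaddition of a nitrile imine to an alkyne.

One partner, `COC(=O)[C:4]#[N+:6][N-:5]C`, is an open chain: C4 carries the methyl ester group and is drawn with a triple bond to N6, which bears a formal positive charge, and N6 is joined to N5, which bears a formal negative charge and a methyl group. The other partner, `CCOC(=O)[C:1]#[CH:9]`, has a triple bond between C1, which carries the ethyl ester group, and C9, which carries a hydrogen. Two bonds form, C4-C1 and N5-C9. Each joins an end of the three-atom unit C4, N6, N5 to one of the two alkyne carbons. In the product, `CCOC(=O)[c:1]1[c:4](C(=O)OC)[n:6][n:5](C)[cH:9]1`, the ring runs C1, C4, N6, N5, C9 and back to C1, with the two ester groups on the neighbouring atoms C1 and C4, the methyl group on N5 and the hydrogen on C9. The formal charges on N6 and N5 are gone from the drawing.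

The energies and bond orders below need their convention. The setting, unless another is named: electronic energy, B3LYP-D3(BJ)/def2-SVP, the gas phase, with a barrier measured from the complex of the two partners. By bond order is meant the Wiberg bond order in the IAO basis.

Where on the path does the transition state lie, and how high is the barrier? The transition state is reached at 22% of the stretch of the path in which the bonds change. Judged by how far the bond changes have come at the transition state, 15% on average (under 40% early, over 60% late), the transition state is early; the per cent of the stretch says where it lies on the way, which is another measure. The calculation gives an 8.4 kcal/mol barrier at B3LYP-D3(BJ)/def2-SVP in the gas phase, in electronic energy, above the complex of the two partners. Beside it stands a 10.6 kcal/mol barrier at ωB97M-V/def2-TZVP//B3LYP-D3(BJ)/def2-SVP in the gas phase, in electronic energy, above the complex of the two partners. The path has a single stage.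

The atoms to watch along that path are C4 and C1, and N5 and C9. What lengths and bond orders do C4-C1 and N5-C9 show at the middle of the stretch, and where is the energy there? 50% into the stretch of the path in which the bonds change, the electronic energy at B3LYP-D3(BJ)/def2-SVP in the gas phase stands at 6.3 kcal/mol below the complex of the two partners; C4-C1 is 1.98 Å long (bond order 0.62), N5-C9 is 2.05 Å long (0.58).

N5 keeps its methyl group in the drawing, and C9 keeps its hydrogen. What do the same two bonds show toward the close of the stretch? 98% into that stretch the energy stands at -87.3 kcal/mol; C4-C1 is 1.47 Å long (bond order 1.22), N5-C9 is 1.43 Å long (1.21). From the point at 98% of that stretch the energy has 21.6 kcal/mol yet to fall to the minimum at the product end of the path. The whole step comes out with a reaction energy of -108.9 kcal/mol at B3LYP-D3(BJ)/def2-SVP in the gas phase, in electronic energy, between the minima at the two ends of the path.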